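I start with what is drawn. One partner is `CC[N+:2](=[CH2:3])[O-:8]` in the ethyl member and `C=CC[N+:2](=[CH2:3])[O-:8]` in the allyl member. The other partner is `C[C:4]([N+](=O)[O-])=[CH2:1]` in both. On the first partner, N2 carries the ethyl or the allyl group, and it is also bonded to the methylene carbon C3 and the oxygen O8. On the second partner, C1 is a methylene end, and C4 carries a methyl group and a nitro group. These groups on C4 stay the same across the pair.

Now I write out the reaction for the ethyl member: `CC[N+:2](=[CH2:3])[O-:8].C[C:4]([N+](=O)[O-])=[CH2:1]>>CC[N:2]1[CH2:3][CH2:1][C@@:4](C)([N+](=O)[O-])[O:8]1`. Two bonds form, C3-C1 and O8-C4. C3-N2 drops to a single bond. C1-C4 drops to a single bond. The product has a ring of five atoms: N2, C3, C1, C4 and O8.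

I place the change next. The varied group sits directly on N2, a ring atom that gains no new bond but does lose the double bond to C3. The double bond inside the allyl group plays no part in the reaction as drawn.

That leaves three questions. What does the swap on N2 do to the barrier? What happens at each transition state? Where does each step end?

I need a common scale before I touch the barrier: barriers are counted from the separated molecules; unless something else is named they are given in electronic energy, in the gas phase, at ωB97M-V/def2-TZVP//B3LYP-D3(BJ)/def2-SVP. For the swap on N2, going from the ethyl member to the allyl member lowers the barrier in electronic energy above the separated molecules at ωB97M-V/def2-TZVP//B3LYP-D3(BJ)/def2-SVP in the gas phase by 1.4 kcal/mol, from 8.3 kcal/mol to 6.9 kcal/mol.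

Now I go to the transition states. The calculation has an exo transition state in each member, with the reacting atoms in a ring of five atoms. I also fix my measure here: by bond order is meant the Wiberg bond order in the IAO basis, by charge the IAO charge, at B3LYP-D3(BJ)/def2-SVP.

C3 and O8 are both bonded to N2, and each of them gains a new bond. I compare those two bonds within each member. Which of them has come further in the ethyl member? C3-C1 is further along than O8-C4 at the transition state of the ethyl member. And in the allyl member? At the transition state of the allyl member, O8-C4 is less advanced than C3-C1.

How far along the path do the two transition states stand? The transition state is early in both members.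

I set the members side by side now, bond by bond and atom by atom. The two members are about the same in the share of its change in bond order that C3-C1 has made, the share of its change in bond order that O8-C4 has made, the charge on C3, the charge on O8, the charge on C1 and the charge on C4, all at the transition state.

That brings me to the end of the step, the ring product with its substituted N2. The reaction energy in electronic energy between the separate, relaxed molecules of the two sides at ωB97M-V/def2-TZVP//B3LYP-D3(BJ)/def2-SVP in the gas phase for the allyl member, -40.9 kcal/mol, is lower than that for the ethyl member, -39.6 kcal/mol.

One check remains, the energies at the level of the geometries themselves. The barrier in electronic energy above the separated molecules at B3LYP-D3(BJ)/def2-SVP in the gas phase for the allyl member, 0.4 kcal/mol, is lower than that for the ethyl member, 1.9 kcal/mol.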